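What sits on the reacting atoms of `CC[N+:2](=[CH2:3])[O-:7].C1CC[C:4](=[S:5])C1>>CC[N:2]1[CH2:3][S:5][C:4]2(CCCC2)[O:7]1`? In `[CH2:3]=[N+:2]([O-:7])CC`, the nitrogen N2 carries an ethyl group, whose methylene carbon is its neighbour, and N2 is drawn with a formal positive charge. O7 is bonded to N2 alone and carries the formal negative charge. C3 is a methylene end: it is doubly bonded to N2 and bears two hydrogens and no carbon group.

As drawn, from left to right, this step is a 1,3-dipolar cycloaddition of a nitrone to a thiocarbonyl group.

What does the second molecule bring? `[S:5]=[C:4]1CCCC1` is cyclopentanethione, with a five-membered ring made of carbon atoms alone. C4 is one of those ring atoms, and a ring methylene group stands on each side of it. S5 is doubly bonded to C4 and has no other neighbour. The reacting carbon thus bears two ring carbons, and the sulfur bears no group at all.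

Which new bonds are made? Two bonds form, one at each end of the nitrone unit. C3-S5 forms between the methylene end and the sulfur. O7-C4 forms between the oxygen and the thiocarbonyl carbon. Both belong to the same step.

What happens to the bonds already there? C3-N2 drops to a single bond. S5-C4 drops to a single bond. N2-O7 is drawn as a single bond on both sides of the arrow. The drawn structures show no bond broken, and every atom keeps the neighbours it started with. The formal charges on N2 and O7 are absent from the product as drawn.

What does the product look like? `CC[N:2]1[CH2:3][S:5][C:4]2(CCCC2)[O:7]1` holds a new five-membered ring, running through N2, C3, S5, C4 and O7. N2 still bears its ethyl group. C3 is now a methylene group between N2 and S5. C4 stands in the new ring and in the old carbocycle, and it is the one atom shared by both.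

What do the reacting atoms form on the way there? At the saddle point, C3, N2, O7, C4 and S5 form a ring of five atoms.

Counted from the complex of the two partners, the energies are electronic, at B3LYP-D3(BJ)/def2-SVP in the gas phase; how far a bond has come is measured by the share made of its change in Wiberg bond order from end to end of the path. 6.3 kcal/mol is the barrier, -10.9 kcal/mol the reaction energy. At the saddle point C3-S5 measures 2.39 Å (bond order 0.41) and O7-C4 measures 2.03 Å (bond order 0.40). At the saddle point the two forming bonds have come 42% of their way on the mean; its class, 32 steps computed alike, has a median of 34%, with eight of ten from 28% to 39%: this step lies over the upper end of that span. These steps split at their median reaction energy, -15.2 kcal/mol: the more downhill half has its saddle points at a median of 32%, the other half at 37%: in this class the bonds have come less far at the saddle points of the more downhill steps; this step is of the less downhill half. Beside two other classes computed alike, from the most downhill on, each with its median reaction energy and the median of how far the bonds have come at its saddle points: a 1,5-electrocyclisation of an N-vinyl nitrile imine, 104 steps: -39.9 kcal/mol, 26%; this step's class, 32 steps: -15.2 kcal/mol, 34%; a loss of dihydrogen from a cyclohexa-1,4-diene to an arene, 83 steps: -2.6 kcal/mol, 48%. In this step's class the bonds have come within 6 points of the class's median in eight of ten or more of the steps: so much to allow for on a next step of the class; less far the more downhill that next step is. At the more reliable ωB97M-V/def2-TZVP the median reaction energy for the 1,5-electrocyclisation of an N-vinyl nitrile imine would be about -51 kcal/mol in place of -39.9 kcal/mol.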